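Here is the step you asked about, where you wondered what the amino group does to the alkyne: `[Au+:3]<-1(<-[C:1](c2c([NH2:4])c(C(CCNC(=[O:9])c3ccccc3)=[O:8])cc(c2)Cl)#[C:7]1C)<-[C:5]1N(C)C(C)=C(N1C)C>>[Au:3](<-[C:5]1N(C)C(=C(N1C)C)C)[C:1]1c2c([NH2+:4][C:7]=1C)c(C(CCNC(=[O:9])c1ccccc1)=[O:8])cc(Cl)c2`

Let us walk it from the far end of the drawing towards the metal. Both energies and geometries were produced by the neural network potential OrbMol v2. A phenyl ring carries an amide carbonyl with oxygen O9, and the amide nitrogen runs through a chain of methylene groups to a ketone with oxygen O8. That ketone sits on a benzene ring that also bears a chlorine. On this ring, the carbon beside the ketone carries the amino nitrogen N4 with its hydrogens H4a and H4b, and the next ring carbon carries the alkyne carbon C1. C1 is triply bonded to C7, and C7 carries a methyl group. Both alkyne carbons lend electrons side-on to Au3, and that brings us to the metal. The ligands of Au3 at the start include a tetramethyl imidazolylidene carbene. Its carbon C5 is the atom bonded to Au3.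

The step is the attack of an ortho heteroatom on an aryl alkyne bound to gold. As the drawing has it, C7-N4 forms, and Au3-C7 breaks. The new bond closes a ring onto the benzene ring through N4, C7 and C1, and in the end form Au3 holds C1 and C5, while N4 still carries H4a and H4b. The complex holds a single positive charge, and the counterion was left out.

The drawing leaves some questions open. How far apart are N4 and C7 at the top of the path? How does the metal move onto C1, and what happens to the alkyne? Does the line through C5, Au3 and C1 hold? Which oxygens do H4a and H4b sit near along the way?

C7-N4 is 2.37 Å at the saddle and 1.49 Å at the end. Au3-C7 is 2.25 Å at the start, 2.62 Å at the transition state and 3.06 Å at the end. Au3-C1 stands at 2.09 Å at the saddle point, against 2.28 Å at the start and 2.05 Å at the end. At the start the angle Au3-C1-C7 is 73°, at the transition state 100°, at the end 128°. C1-C7 comes to 1.25 Å at the saddle, against 1.23 Å at the start and 1.34 Å at the end. At the start Au3-C5 is 2.03 Å, at the transition state 2.04 Å, at the end 2.06 Å, and the angle C5-Au3-C1 is 175° at the transition state and 179° at the end.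

Now the hydrogens on N4. At the start the distance H4a···O8 is 1.9 Å, at the transition state 2.1 Å, at the end 2.3 Å. At the transition state the distance H4b···O9 is 2.1 Å; it is 5.2 Å at the start and 1.7 Å at the end.

Last come the energies. OrbMol v2 aims to copy ωB97M-V/def2-TZVPD, and a small network trained at that level on like steps corrected its electronic energies. The electronic energies hold no zero-point energy. Values are gas-phase electronic energy, counted from the starting form. The path passes through a saddle point 16.8 kcal/mol above the start. One initial conformer lies behind the barrier. Counted from the start, the final form is 16.0 kcal/mol lower.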